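`CO[C:9]1=[CH:4][CH:3]=[CH:5]C1.N#C[CH:1]=[CH2:6]`

What happens in this cycloaddition when the group on C9 is changed, and which quantity changes along with the barrier?

Let us begin with two members side by side: the methoxy member, `CO[C:9]1=[CH:4][CH:3]=[CH:5]C1.N#C[CH:1]=[CH2:6]>>CO[C@@:9]12C[C@@H:5]([CH:3]=[CH:4]1)[CH2:6][C@H:1]2C#N`, and the cyano member, `N#C[C:9]1=[CH:4][CH:3]=[CH:5]C1.N#C[CH:1]=[CH2:6]>>N#C[C@:9]12C[C@H:5]([CH:3]=[CH:4]1)[CH2:6][C@@H:1]2C#N`. Read the labels across both and you see the same skeleton. One partner is `[CH2:6]=[CH:1]C#N`, the same molecule in all five members. Its two alkene carbons are C1, which bears a cyano group, and C6, a methylene end. The other partner is a five-membered ring with double bonds between C9 and C4 and between C3 and C5, and a ring methylene joins C5 back to C9.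

Two bonds form, C9-C1 and C5-C6, and none breaks. C4-C3 rises to a double bond. C9-C4 drops to a single bond, C3-C5 drops to a single bond, and C1-C6 drops to a single bond. At the transition state the reacting atoms form a ring of six atoms.

What differs is the group on C9, and C9 is itself one of the carbons that takes up a new bond. The group therefore stands directly on a reacting atom. The members can be sorted by the atom bound to C9. That atom is oxygen in the methoxy member, `COC1=CC=CC1`, and chlorine in the chloro member, `ClC1=CC=CC1`. It is carbon in the other three. In the cyano member, `N#CC1=CC=CC1`, that carbon carries a triple bond to nitrogen, while in the methyl member, `CC1=CC=CC1`, and the ethyl member, `CCC1=CC=CC1`, it is saturated.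

How high is the climb for each of them? What follows is electronic energy at ωB97M-V/def2-TZVP on geometries from B3LYP-D3(BJ)/def2-SVP in the gas phase wherever nothing else is named, with each barrier counted from the separated molecules. In rising order of the barrier in electronic energy above the separated molecules at ωB97M-V/def2-TZVP//B3LYP-D3(BJ)/def2-SVP in the gas phase: the methoxy member, 11.7 kcal/mol; the ethyl member, 12.8 kcal/mol, and the methyl member, 12.8 kcal/mol, about the same; the chloro member, 14.2 kcal/mol; the cyano member, 16.3 kcal/mol. The five span a range of 4.6 kcal/mol between the lowest and the highest value of the barrier in electronic energy above the separated molecules at ωB97M-V/def2-TZVP//B3LYP-D3(BJ)/def2-SVP in the gas phase in the series.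

Now the reaction energies. In rising order of the reaction energy in electronic energy between the separate, relaxed molecules of the two sides at ωB97M-V/def2-TZVP//B3LYP-D3(BJ)/def2-SVP in the gas phase: the ethyl member, -32.2 kcal/mol, and the methyl member, -32.2 kcal/mol, and the chloro member, -32.1 kcal/mol, about the same; the methoxy member, -28.7 kcal/mol; the cyano member, -27.0 kcal/mol. Does the reaction energy go along with the barrier here?

Among the five members, in four of the seven pairs that differ in both, the lower barrier in electronic energy above the separated molecules at ωB97M-V/def2-TZVP//B3LYP-D3(BJ)/def2-SVP in the gas phase goes with the lower reaction energy between the separate, relaxed molecules of the two sides, in the other three with the higher: the two do not go one way together; in two further pairs the barrier differs though the reaction energy does not.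

Next come the two forming bonds at the transition state, beginning with C5-C6. In rising order of the length of C5-C6 at the transition state: the methoxy member, 2.02 Å, and the cyano member, 2.04 Å, about the same; the chloro member, 2.09 Å, and the ethyl member, 2.09 Å, and the methyl member, 2.09 Å, about the same. Does the C5-C6 distance go along with the barrier?

Among the five members, in three of the six pairs that differ in both, the lower barrier in electronic energy above the separated molecules at ωB97M-V/def2-TZVP//B3LYP-D3(BJ)/def2-SVP in the gas phase goes with the shorter C5-C6 distance at the transition state, in the other three with the longer: the two do not go one way together; in three further pairs the barrier differs though that distance does not.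

Now C9-C1, the forming bond at the carbon that bears the group. The optimised structures have C9-C1 measuring 2.51 Å at the transition state of the methoxy member, C9-C1 measuring 2.44 Å at the transition state of the cyano member and C9-C1 measuring 2.39 Å at the transition state of the chloro member. The remaining two members show C9-C1 measuring 2.40 Å at the transition state of the ethyl member and C9-C1 measuring 2.41 Å at the transition state of the methyl member. Does the C9-C1 distance go along with the barrier?

Among the five members, in four of the six pairs that differ in both, the lower barrier in electronic energy above the separated molecules at ωB97M-V/def2-TZVP//B3LYP-D3(BJ)/def2-SVP in the gas phase goes with the longer C9-C1 distance at the transition state, in the other two with the shorter: the two do not go one way together; in three further pairs the barrier differs though that distance does not.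

By bond order is meant the Wiberg bond order in the IAO basis, at B3LYP-D3(BJ)/def2-SVP. How far has each forming bond come in each member? In rising order of the share of its change in bond order that C9-C1 has made at the transition state: the methoxy member, 22%; the chloro member, 28%, and the cyano member, 28%, and the ethyl member, 28%, and the methyl member, 28%, about the same. For the other new bond, C5-C6 has made 50% of its change in bond order at the transition state of the methoxy member, and C5-C6 has made 50% of its change in bond order at the transition state of the cyano member. In the remaining members, C5-C6 has made 46% of its change in bond order at the transition state of the chloro member, C5-C6 has made 46% of its change in bond order at the transition state of the methyl member, and C5-C6 has made 45% of its change in bond order at the transition state of the ethyl member.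

Which of the two bonds has come further within a single member? At the transition state of the methoxy member, C9-C1 is less advanced than C5-C6, and C5-C6 is further along than C9-C1 at the transition state of the cyano member. At the transition state of the methyl member, C9-C1 is less advanced than C5-C6.

And where on the path does the saddle point stand? In the calculation, the transition state is early in all five members.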